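`CCCC[N+:8]([B-:3](F)(F)[CH2:5][CH:6]=[CH2:4])=[CH2:7]>>CCCC[N:8]([B:3](F)F)[CH2:7][CH2:4][CH:6]=[CH2:5]`

`F[B-:3](F)([CH2:5][CH:6]=[CH2:4])[N+:8](Cc1ccco1)=[CH2:7]>>F[B:3](F)[N:8](Cc1ccco1)[CH2:7][CH2:4][CH:6]=[CH2:5]`

The pair shown is made of two reactions of a single class: each time, from left to right as drawn, a transfer of the allyl group from boron to the imine carbon within the adduct of an allylborane with an imine, over a ring of six, giving an aminoborane.

One group separates the two structures: a propyl group in the propyl member, a 2-furyl group in the 2-furyl member. On the left-hand side of each reaction stands the adduct, with formal charges drawn on it. B3, formally negative, holds two fluorines, N8 and the allyl chain of C5, C6 and C4, joined through C5. N8, formally positive, carries the double bond to the methylene carbon C7. On the right-hand side stands the aminoborane, uncharged as drawn: B3 holds the two fluorines and N8, and N8 holds a chain of four carbons, running C7, C4, C6, C5 and ending in a terminal double bond. C4-C7 forms and C5-B3 is gone. C4-C6 drops to a single bond, C6-C5 rises to a double bond, and N8-C7 drops to a single bond. The changed group stands in one place on both sides: N8 bears a methylene carbon, and that methylene carries the group, so the group sits one carbon away from N8. The 2-furyl group is joined through the ring carbon beside the ring oxygen, the propyl group through the end of its chain.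

Both reaction energies are defined alike: the difference between the reactant and the product, each at its lowest located minimum, with the left-hand side subtracted; reaction energies are ranked with their signs, the more negative being the lower, and not ranked at 1.0 kcal/mol or less apart; the level B3LYP-D3(BJ)/def2-SVP and electronic energy are common to the four reaction energies; the structures of reactants and products were optimised once, in the gas phase, and both media use them.

The propyl member's reaction energy in the gas phase amounts to -22.4 kcal/mol, the 2-furyl member's to -24.4 kcal/mol, so that the 2-furyl member lies 2.0 kcal/mol lower.

In a conductor-like polarizable continuum model of toluene, -19.4 kcal/mol is computed as the reaction energy of the propyl member, -21.1 kcal/mol as that of the 2-furyl member; the difference comes to 1.7 kcal/mol, and the lower value belongs to the 2-furyl member.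

The difference, the 2-furyl member's reaction energy less the propyl member's, is what a formal exchange would cost or give: the 2-furyl member's reaction forwards together with the propyl member's backwards.

On going from the gas phase to the conductor-like model of toluene the reaction energy of the propyl member shifts by +3.0 kcal/mol, the one of the 2-furyl member by +3.3 kcal/mol: the difference goes from -2.0 kcal/mol to -1.7 kcal/mol, a change of 0.3 kcal/mol.

In this class, where 182 pairs of 134 reactions are counted, a pair's difference changes by a median of 0.3 kcal/mol, against 3.0 kcal/mol for a reaction energy alone, both as sizes; in eight pairs out of ten the change is 0.6 kcal/mol or less; a lower member can be named in the gas phase in 102 pairs: in the conductor-like model of toluene the same member is lower in 95, the other in none, and the call is too close in 7; this pair was itself counted for the class.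

If a further pair from the class is to be judged, estimate the difference in the conductor-like model of toluene by the one in the gas phase; eight times out of ten the two lie within 0.6 kcal/mol; in 95 of the 102 ranked pairs the lower member stays the same; for a single reaction energy the median shift is 3.0 kcal/mol: at least twice a difference's 0.3 kcal/mol; the accuracy of the continuum model is not what these counts test.

This pair: a change of 0.3 kcal/mol in the difference, within the 0.6 kcal/mol that covers eight pairs in ten; and the 2-furyl member keeps the lower reaction energy from the gas phase to the conductor-like model of toluene.

How often such an estimate holds was counted on some computed cases of the class; for further cases it may hold less often.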